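`COc1ccc([C:3](=O)[O:2]/[C:9](C)=[N:8]/C)cc1`

A: The forecaster reasoned that an acyl group should migrate here from oxygen to nitrogen, with N8 attacking C3 and O2-C3 released.

B: What do the structures themselves show?

A: The reactant is `C/[N:8]=[C:9](\C)[O:2][C:3](=O)c1ccc(OC)cc1` and the product is `COc1ccc([C:3](=O)[N:8](C)[C:9](C)=[O:2])cc1`. In the reactant, N8 carries a methyl group and is doubly bonded to C9. C9 carries a second methyl group and is joined through O2 to the carbonyl carbon C3, which bears the para-methoxyphenyl group. In the step, N8-C3 forms and O2-C3 breaks. C9-O2 rises to a double bond, and C9-N8 drops to a single bond.

B: What would that geometry demand of the migrating group?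

A: The forecaster argued that N8, C9, O2 and C3 would have to lie in one tight cyclic arrangement. It expected the nitrogen lone pair to approach the carbonyl at an angle away from its preferred trajectory. A barrier above that of an ordinary bimolecular acyl transfer should follow, though one still reachable thermally.

B: And the aryl group on C3?

A: The forecaster reasoned that the para-methoxyphenyl group should make C3 a weaker electrophile and raise the barrier somewhat.

B: What was expected of the transition state?

A: The forecaster expected the driving force of the step to pull it toward the reactant side, with N8-C3 still long and O2-C3 only modestly stretched. It judged that both bond changes would be partly advanced, and that the transition state would be central. The forecaster guessed a figure for the barrier and a distance for each of N8-C3 and O2-C3.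

B: Then to the calculation. Is there a true saddle point for this shift?

A: The transition state carries a single imaginary frequency of 383i cm-1.

B: How do the energies come out?

A: The level is ωB97M-V/def2-TZVP//B3LYP-D3(BJ)/def2-SVP in the gas phase and the energies are given in electronic energy, unless something else is named; a barrier is counted from the reactant at its lowest located minimum. The step as a whole comes with a reaction energy in electronic energy between the separate, relaxed molecules of the two sides at ωB97M-V/def2-TZVP//B3LYP-D3(BJ)/def2-SVP in the gas phase that comes to -14.4 kcal/mol.

B: And the climb?

A: With the saddle point and the minima on both sides kept as optimised at B3LYP-D3(BJ)/def2-SVP, the barrier in electronic energy above the reactant at its lowest located minimum in the gas phase comes to 21.9 kcal/mol at B3LYP-D3(BJ)/def2-SVP, 22.0 kcal/mol at B3LYP-D3(BJ)/6-31G(d), 20.8 kcal/mol at PBE0-D3(BJ)/def2-TZVP, 22.6 kcal/mol at ωB97X-D/6-311+G(d,p) and 23.0 kcal/mol at ωB97M-V/def2-TZVP. The blind forecast of 28.0 kcal/mol for the barrier in electronic energy above the reactant at its lowest located minimum at ωB97M-V/def2-TZVP//B3LYP-D3(BJ)/def2-SVP in the gas phase was 5.0 kcal/mol too high.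

B: What about the forming bond?

A: Two lengths belong to it: N8-C3 measuring 1.43 Å at the product end of the path and N8-C3 measuring 1.89 Å at the transition state. The forecast of 1.85 Å for N8-C3 was 0.04 Å too short, which counts as a hit.

B: And the bond that breaks?

A: Here the two lengths are O2-C3 measuring 1.40 Å at the reactant end of the path and O2-C3 measuring 1.77 Å at the transition state. The forecast of 1.60 Å for O2-C3 was 0.17 Å too short.

B: How far has the electronic change gone at the saddle point?

A: By bond order is meant the Wiberg bond order in the IAO basis, by charge the IAO charge, at B3LYP-D3(BJ)/def2-SVP. The atoms of the breaking bond and the incoming nitrogen carry -0.36 e on O2 at the reactant end of the path and -0.44 e on O2 at the transition state, then -0.33 e on N8 at the reactant end of the path and -0.26 e on N8 at the transition state. The saddle point has N8-C3 with a bond order of 0.43 and O2-C3 with a bond order of 0.48. Around the remaining atom of the cycle stand C9-O2 with a bond order of 1.28 and C9-N8 with a bond order of 1.56.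

B: In terms of progress along the way?

A: N8-C3 has made 41% of its change in bond order, and O2-C3 has made 48% of its change in bond order. On average the two forming and breaking bonds stand at 44% of their change in bond order, with a synchronicity of 0.92 at the transition state.

B: So where does the transition state sit?

A: The blind forecast that the transition state would be central holds: the saddle point is central.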